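Acetyl, methyl and cyclobutyl groups sit on the reacting atoms of `C[C:3](=O)[N:6](C)/[C:7](C)=[N:1]/C1CCC1>>C[C:3](=O)[N:1](C1CCC1)/[C:7](C)=[N:6]/C`. As drawn, from left to right, this step is a 1,3-shift of an acyl group between the two nitrogens of an amidine.

What does each reacting atom carry in the reactant? C3 is the carbonyl carbon of the acetyl group: it bears the carbonyl oxygen and a methyl group, and a single bond joins it to N6. N6 carries a methyl group of its own and is joined to C7 by a single bond. C7 bears another methyl group and holds a double bond to N1. N1 carries the cyclobutyl group, a four-membered carbon ring attached through one of its ring carbons, and has no bond to C3. The reactant therefore holds three methyl groups, each on a different atom, and the chain of reacting atoms runs C3, N6, C7, N1.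

Which bonds change between these atoms? C3-N1 forms and C3-N6 breaks. N6-C7 rises to a double bond, and C7-N1 drops to a single bond. C7 is bonded to both nitrogens on each side of the arrow, and its methyl group stays in place.

What is new in the product? In `C/[N:6]=[C:7](\C)[N:1]([C:3](C)=O)C1CCC1`, N1 bears the acetyl group through C3, beside its cyclobutyl group and its single bond to C7. N6 now bears only its methyl group and the double bond to C7. No ring is made or opened, and neither molecule carries a formal charge.

Counted from the reactant at its lowest located minimum: electronic energies, gas phase, geometries from B3LYP-D3(BJ)/def2-SVP throughout. This step's barrier reads 30.3 kcal/mol at B3LYP/def2-SVP and 30.2 kcal/mol at B3LYP-D3(BJ)/def2-SVP, a move by -0.1 kcal/mol. Its class, 51 steps computed alike, has a median of 0.0 kcal/mol for that change, with eight of ten from -0.8 kcal/mol to +0.8 kcal/mol: this step lies inside that span. Between B3LYP/def2-SVP and B3LYP-D3(BJ)/def2-SVP the class's median move is small, 0.0 kcal/mol: on a next step of this class computed alike it is the allowance that counts: 0.8 kcal/mol around the barrier at B3LYP/def2-SVP with the median added, as in eight of ten or more of these steps. On this step itself 30.3 kcal/mol with the median added gives 30.3 kcal/mol, 0.1 kcal/mol from the 30.2 kcal/mol at B3LYP-D3(BJ)/def2-SVP: within that allowance; without the median added the miss is 0.1 kcal/mol; this step is one of the 51 steps counted.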